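`CC[C:9](=[O:7])/[CH:4]=[C:2](/C)[O:1][C:8](=O)OC(C)C`

An ethyl group and the carbonyl oxygen O7 sit on C9, a methyl group and the oxygen O1 sit on C2, and C4 between them bears one hydrogen. O1 carries C8, the carbon of a carbonate group whose other single-bonded oxygen bears an isopropyl group. The step as drawn is `CC[C:9](=[O:7])/[CH:4]=[C:2](/C)[O:1][C:8](=O)OC(C)C>>CC/[C:9]([O:7][C:8](=O)OC(C)C)=[CH:4]/[C:2](C)=[O:1]`.

O7-C8 forms and O1-C8 breaks. C9-C4 rises to a double bond and C2-O1 rises to a double bond. O7-C9 drops to a single bond and C4-C2 drops to a single bond.

The step drawn here, read from left to right, is a 1,5-shift of an acyl group between the two oxygens of an enol ester of a 1,3-dicarbonyl compound.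

The forecaster argued that the two oxygens on C8 would make it less electrophilic than a simple acyl carbon, so the barrier should stand above that of a plain acetyl migration. The forecaster judged the ethyl group on C9 and the methyl group on C2 almost equivalent donors, so the transition state should be central. The forecaster pictured an addition-elimination at C8, so O7 should begin bonding before O1 is released and O7-C8 should change before O1-C8. The forecaster reasoned that the conjugated chain would stabilise the leaving oxygen, so no tetrahedral intermediate should appear and the path should run in one stage.

First the terms of the account. Unless something else is named, an energy here is an electronic energy at B3LYP-D3(BJ)/def2-SVP in the gas phase, and a barrier is counted from the minimum at the reactant end of the path. The bond orders are of Wiberg's kind, in the IAO basis.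

At C8 the bonds to look at are O7-C8 and O1-C8. At 1% of the stretch of the path in which the bonds change the electronic energy at B3LYP-D3(BJ)/def2-SVP in the gas phase is 4.1 kcal/mol above the minimum at the reactant end of the path, with O7-C8 at 2.30 Å (bond order 0.06), O1-C8 at 1.42 Å (0.87).

How high does the path climb? The climb comes out as a barrier in electronic energy above the minimum at the reactant end of the path at B3LYP-D3(BJ)/def2-SVP in the gas phase that comes to 15.7 kcal/mol. Right beside it stands a barrier in electronic energy above the minimum at the reactant end of the path at ωB97M-V/def2-TZVP//B3LYP-D3(BJ)/def2-SVP in the gas phase that comes to 17.5 kcal/mol. The blind forecast of 27.0 kcal/mol for the barrier in electronic energy above the minimum at the reactant end of the path at B3LYP-D3(BJ)/def2-SVP in the gas phase was 11.3 kcal/mol too high.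

Where does the transition state lie? The transition state comes at 50% of the stretch of the path in which the bonds change. The blind forecast that the transition state would be central holds: judged by how far the bond changes have come, the transition state is central.

Do O7-C8 and O1-C8 change together or one after the other? O7-C8 is half changed at 51% of the stretch of the path in which the bonds change, and O1-C8 is half changed at 48% of that stretch. The blind forecast that O7-C8 would change before O1-C8 along the path does not hold: along the path O1-C8 and O7-C8 change together.

As for the shape of the path, the forecast that the path would run in one stage holds: the path runs in one stage.

Once more the bonds to read are O7-C8 and O1-C8. At 99% of the stretch of the path in which the bonds change the electronic energy at B3LYP-D3(BJ)/def2-SVP in the gas phase is 3.8 kcal/mol above the minimum at the reactant end of the path, with O7-C8 at 1.42 Å (bond order 0.87), O1-C8 at 2.31 Å (0.06).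

At 99% of that stretch the path is not yet at its end: the energy there lies 3.3 kcal/mol above the minimum at the product end of the path. The calculation gives a reaction energy of 0.5 kcal/mol in electronic energy between the minima at the two ends of the path at B3LYP-D3(BJ)/def2-SVP in the gas phase.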